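The question is which bonds change in this step, between which labelled atoms, and how its computed barrier stands in its class.

In `C=C/[CH:3]=[N+:2](/C)[O-:5]`, C3 carries a vinyl group and one hydrogen, N2 carries a methyl group and a formal positive charge, and O5 carries a formal negative charge. In `COC[N:1]=[CH2:6]`, N1 carries a methoxymethyl group and C6 is a methylene end. The reaction as drawn is `C=C/[CH:3]=[N+:2](/C)[O-:5].COC[N:1]=[CH2:6]>>C=C[C@H:3]1[N:2](C)[O:5][N:1](COC)[CH2:6]1`. As drawn, from left to right, this step is a 1,3-dipolar cycloaddition of a nitrone to an imine. This way round is one of two ways in which these two partners could add; calculation alone does not settle which way such partners take in an experiment.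

The nitrone contributes the chain C3, N2, O5, with a double bond C3-N2, and the imine contributes the double bond C6-N1. Two bonds form: C3-C6 joins the vinyl-bearing carbon to the methylene end, and O5-N1 joins the oxygen to the imine nitrogen. C3-N2 drops to a single bond, and C6-N1 drops to a single bond. The formal charges on N2 and O5 are gone in the product, `C=C[C@H:3]1[N:2](C)[O:5][N:1](COC)[CH2:6]1`. Its five-membered ring has O5 between N2 and N1. C3 is a stereocentre there, bearing hydrogen, the vinyl group, N2 and C6.

Barriers are heights above the separated molecules; every structure stays as optimised in the gas phase; a solvent model changes the energy alone; one level serves throughout, B3LYP-D3(BJ)/def2-SVP, and the energies are electronic. From a conductor-like polarizable continuum model of acetonitrile to the SMD (solvation model based on density) continuum model of acetonitrile this step's barrier goes from 22.5 kcal/mol to 21.5 kcal/mol: a change of -1.0 kcal/mol. Across the 65 steps counted in this class, the median of the shifts is -1.1 kcal/mol, and -1.7 kcal/mol to -0.6 kcal/mol is the span of eight in ten; this step is not one of the counted; it lies within that span; this step carries the note above, and most steps with such a note were left out of such counts. When a further step of the class is taken up, the class's rule gives that step's barrier in the SMD model of acetonitrile as the one in the conductor-like model of acetonitrile less 1.1 kcal/mol; the margin on that is 0.6 kcal/mol, the span's greatest distance from the median; the margin speaks of the shift alone and leaves open whether either model is right; the margin of this class is larger than half of its median shift (0.6 kcal/mol against 1.1 kcal/mol): in eight of ten counted steps the barrier shifts the same way, by -1.7 kcal/mol at one end and -0.6 kcal/mol at the other. Taking this step as the case, 22.5 kcal/mol less 1.1 kcal/mol is 21.4 kcal/mol; in the SMD model of acetonitrile the calculation finds 21.5 kcal/mol; the gap, 0.1 kcal/mol, lies inside the margin; without the 1.1 kcal/mol of the rule the gap is 1.0 kcal/mol.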